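`C[C:8](=O)[C:6](C)(C)[C:4]#[CH:7]`

Start with the groups. C6 is a carbon with four carbon neighbours: two methyl groups, the carbonyl carbon C8 and the alkyne carbon C4. C8 carries the carbonyl oxygen and a methyl group. C4 is triple-bonded to C7, and C7 is the alkyne end, with one hydrogen on it. The starting material is a ketone with a terminal alkyne on the carbon next to the carbonyl. The molecule has no ring and no charge, and that one oxygen is its only atom besides carbon and hydrogen. The reaction as drawn is `C[C:8](=O)[C:6](C)(C)[C:4]#[CH:7]>>C[C:8](=O)[CH:7]=[C:4]=[C:6](C)C`. Its class: steps of two public data sets, computed anew, in which bonds between the same elements form, break and change their order in the same pattern.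

Four carbons take part, in the chain C8, C6, C4, C7 as drawn in the reactant. The acetyl group, with its carbonyl and its methyl intact, leaves C6 and ends up on C7. C6-C8 breaks and the new bond C8-C7 forms. C6-C4 rises to a double bond, from the single bond drawn in the reactant. C4-C7 drops to a double bond, from the triple bond drawn in the reactant. The oxygen stays double-bonded to C8 throughout the step. No hydrogen changes its carbon, and the two methyl groups stay on C6. At the saddle point the reacting atoms C8, C6, C4 and C7 form a ring of four atoms. New in the product `C[C:8](=O)[CH:7]=[C:4]=[C:6](C)C` is an allene: C4 now stands between two double bonds, C6 bears its two methyl groups at one end, and C7 bears the hydrogen and the acetyl group at the other.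

On geometries from B3LYP-D3(BJ)/def2-SVP throughout: electronic energies in the gas phase, with barriers from the minimum at the reactant end of the path. This step's barrier is 54.3 kcal/mol at B3LYP/def2-SVP and 53.7 kcal/mol at B3LYP-D3(BJ)/def2-SVP: it moves by -0.6 kcal/mol. For that change the class's median is -0.9 kcal/mol over 32 steps computed alike; eight of ten lie between -1.7 kcal/mol and -0.5 kcal/mol; this step lies inside that span. For a next step of this class computed alike: add the class's median to the barrier at B3LYP/def2-SVP and allow for 0.8 kcal/mol: in eight of ten or more of these steps the sum lay that near the barrier at B3LYP-D3(BJ)/def2-SVP. For this step the sum is 53.4 kcal/mol and the barrier at B3LYP-D3(BJ)/def2-SVP 53.7 kcal/mol: 0.3 kcal/mol apart, within the allowance; without the median added the miss is 0.6 kcal/mol; this step is one of the 32 steps counted.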